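Six atoms make up the ring in which the bonds change, and the reaction as drawn shows all of them: `COC/[CH:6]=[CH:7]/[CH:4]=[CH:1]/C.FC(F)C[CH:8]=[O:3]>>COC[C@@H:6]1[CH:7]=[CH:4][C@H:1](C)[O:3][C@@H:8]1CC(F)F`.

As drawn, from left to right, this step is a hetero-Diels-Alder reaction of a diene with a heterodienophile.

Going round, the ring runs C6, C7, C4, C1, O3, C8. C6 carries the methoxymethyl group, C1 a methyl group and C8 a difluoroethyl group. Two bonds form: C6-C8 and C1-O3. C7-C4 rises to a double bond. C6-C7, C4-C1 and C8-O3 each drop to a single bond. The ring at the transition state is endo.

How high is the barrier of this one saddle point, and what exactly does such a number count? The answer begins with a convention. Unless the sentence names something else, read every energy as electronic energy at ωB97M-V/def2-TZVP on geometries from B3LYP-D3(BJ)/def2-SVP in the gas phase and every barrier as measured from the separated molecules. On that convention the saddle point stands at a barrier of 20.6 kcal/mol at ωB97M-V/def2-TZVP//B3LYP-D3(BJ)/def2-SVP in the gas phase, in electronic energy, above the separated molecules.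

What becomes of that number when the bare electronic energy gives way to other kinds of energy? Zero-point energy is the next kind, and the calculation finds a barrier of 23.1 kcal/mol at ωB97M-V/def2-TZVP//B3LYP-D3(BJ)/def2-SVP in the gas phase, in electronic energy with zero-point energy, above the separated molecules. Enthalpy brings a barrier of 22.0 kcal/mol at ωB97M-V/def2-TZVP//B3LYP-D3(BJ)/def2-SVP in the gas phase, in enthalpy, above the separated molecules. Free energy then comes to a barrier of 37.3 kcal/mol at ωB97M-V/def2-TZVP//B3LYP-D3(BJ)/def2-SVP in the gas phase, in free energy (harmonic, 1 atm), above the separated molecules.

Does the treatment of the low modes matter to the free energy? The saddle point has a barrier of 37.9 kcal/mol at ωB97M-V/def2-TZVP//B3LYP-D3(BJ)/def2-SVP in the gas phase, in free energy (low modes after Grimme, 1 atm), above the separated molecules.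

And the standard state? The standard state of a dissolved species is the concentration at which its free energy is quoted. The harmonic treatment on this footing brings a barrier of 35.5 kcal/mol at ωB97M-V/def2-TZVP//B3LYP-D3(BJ)/def2-SVP in the gas phase, in free energy (harmonic, 1 M), above the separated molecules. The low-mode treatment on the same footing brings a barrier of 36.0 kcal/mol at ωB97M-V/def2-TZVP//B3LYP-D3(BJ)/def2-SVP in the gas phase, in free energy (low modes after Grimme, 1 M), above the separated molecules.

What happens when the geometries stay as they are and only the method for the energy is exchanged? One set of structures, the saddle point and the minima on both sides as optimised at B3LYP-D3(BJ)/def2-SVP, gives a barrier in electronic energy above the separated molecules in the gas phase of 13.9 kcal/mol at B3LYP-D3(BJ)/def2-SVP, 24.4 kcal/mol at B3LYP/6-31G(d), 19.3 kcal/mol at M06-2X/6-311+G(d,p) and 20.6 kcal/mol at ωB97M-V/def2-TZVP. Each of the other methods can also be placed against the method of the geometries. Set against B3LYP-D3(BJ)/def2-SVP, B3LYP/6-31G(d)//B3LYP-D3(BJ)/def2-SVP raises the barrier, counted from the separated molecules, by 10.5 kcal/mol; both barriers are in electronic energy in the gas phase. Set against B3LYP-D3(BJ)/def2-SVP, M06-2X/6-311+G(d,p)//B3LYP-D3(BJ)/def2-SVP raises the barrier, counted from the separated molecules, by 5.4 kcal/mol; both barriers are in electronic energy in the gas phase.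

Where does the step lead once the ring has closed?

The step has a -18.0 kcal/mol reaction energy at ωB97M-V/def2-TZVP//B3LYP-D3(BJ)/def2-SVP in the gas phase, in electronic energy, between the minima at the two ends of the path.

The step shows a -14.6 kcal/mol reaction energy at B3LYP-D3(BJ)/def2-SVP in the gas phase, in electronic energy, between the minima at the two ends of the path.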